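`COC(=O)[CH:2]=[N+:6]=[N-:5].CC[C:3]#[CH:7]`

The ring to keep in view at the saddle point holds five reacting atoms: C2, N6, N5, C3 and C7. Here is the reaction as drawn, labels on: `COC(=O)[CH:2]=[N+:6]=[N-:5].CC[C:3]#[CH:7]>>CC[C:3]1=[CH:7][C@H:2](C(=O)OC)[N:6]=[N:5]1`. The step drawn here, read from left to right, is a 1,3-dipolar cycloaddition of a diazo compound to an alkyne.

Reading it off the drawing, for later me. On the left, C2 carries the ester group and one hydrogen and is double-bonded to N6, which has the formal positive charge; N5, at the end of the chain, has the formal negative charge. In the other molecule, C3 carries the ethyl group, C7 carries a hydrogen, and the two are joined by a triple bond. Two bonds form, C2-C7 and N5-C3. C2-N6 drops to a single bond. C7-C3 is drawn triple on the left and double on the right. The product as drawn is a ring of five atoms with no formal charges left, holding a double bond between C3 and C7 and another between N6 and N5.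

The saddle point and the minima on both sides were optimised at B3LYP-D3(BJ)/def2-SVP in the gas phase. Every other level here is a single point on those same structures. Open questions for me: how high is the barrier, and how far does that number differ from level to level? And what does the reaction energy come to at each of them? One convention before any number: what follows is electronic energy at B3LYP-D3(BJ)/def2-SVP in the gas phase, with each barrier counted from the separated molecules, wherever nothing else is named.

Shifts before barriers, starting with the two single points that share a basis set. Set against B3LYP-D3(BJ)/def2-SVP, B3LYP/6-31G(d)//B3LYP-D3(BJ)/def2-SVP raises the barrier, counted from the separated molecules, by 4.3 kcal/mol; both barriers are in electronic energy in the gas phase. Another functional on that same basis set is the next case: set against B3LYP-D3(BJ)/def2-SVP, M06-2X/6-31G(d)//B3LYP-D3(BJ)/def2-SVP raises the barrier, counted from the separated molecules, by 2.2 kcal/mol; both barriers are in electronic energy in the gas phase. The same functional on the other basis set comes after it: set against B3LYP-D3(BJ)/def2-SVP, M06-2X/def2-TZVP//B3LYP-D3(BJ)/def2-SVP raises the barrier, counted from the separated molecules, by 5.8 kcal/mol; both barriers are in electronic energy in the gas phase. One last functional on that basis set closes the series: set against B3LYP-D3(BJ)/def2-SVP, ωB97X-D/def2-TZVP//B3LYP-D3(BJ)/def2-SVP raises the barrier, counted from the separated molecules, by 6.0 kcal/mol; both barriers are in electronic energy in the gas phase.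

Now the barriers themselves, in the same order, beginning with the level of the optimisation. The optimised structures carry a barrier of 15.7 kcal/mol at B3LYP-D3(BJ)/def2-SVP in the gas phase, in electronic energy, above the separated molecules. The first single point comes out with a barrier of 20.0 kcal/mol at B3LYP/6-31G(d)//B3LYP-D3(BJ)/def2-SVP in the gas phase, in electronic energy, above the separated molecules. The second gives a barrier of 17.9 kcal/mol at M06-2X/6-31G(d)//B3LYP-D3(BJ)/def2-SVP in the gas phase, in electronic energy, above the separated molecules. For the third, the calculation has a barrier of 21.5 kcal/mol at M06-2X/def2-TZVP//B3LYP-D3(BJ)/def2-SVP in the gas phase, in electronic energy, above the separated molecules. The fourth closes the series with a barrier of 21.7 kcal/mol at ωB97X-D/def2-TZVP//B3LYP-D3(BJ)/def2-SVP in the gas phase, in electronic energy, above the separated molecules.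

Now the reaction energies, with the levels in that order again. The optimised minima come out with a reaction energy of -46.0 kcal/mol at B3LYP-D3(BJ)/def2-SVP in the gas phase, in electronic energy, between the separate, relaxed molecules of the two sides. The first single point gives a reaction energy of -43.7 kcal/mol at B3LYP/6-31G(d)//B3LYP-D3(BJ)/def2-SVP in the gas phase, in electronic energy, between the separate, relaxed molecules of the two sides. The second has a reaction energy of -51.4 kcal/mol at M06-2X/6-31G(d)//B3LYP-D3(BJ)/def2-SVP in the gas phase, in electronic energy, between the separate, relaxed molecules of the two sides. The third shows a reaction energy of -43.3 kcal/mol at M06-2X/def2-TZVP//B3LYP-D3(BJ)/def2-SVP in the gas phase, in electronic energy, between the separate, relaxed molecules of the two sides. The fourth ends the notes with a reaction energy of -46.9 kcal/mol at ωB97X-D/def2-TZVP//B3LYP-D3(BJ)/def2-SVP in the gas phase, in electronic energy, between the separate, relaxed molecules of the two sides.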